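`N#CCC(=O)[N:2]=[S@@:6](c1ccccc1)[CH2:4][CH3:8]`

H8-N2 has to be made, and H8-C8 and C4-S6 have to be broken, in the reaction `N#CCC(=O)[N:2]=[S@@:6](c1ccccc1)[CH2:4][CH3:8]>>[CH2:8]=[CH2:4].N#CCC(=O)[NH:2][S:6]c1ccccc1`. As drawn, from left to right, this step is a syn elimination of a sulfilimine over five centres, the nitrogen taking the beta hydrogen, giving an alkene and a sulfenamide.

The reactant is a single molecule. Its sulfur atom S6 is a stereocentre as drawn and carries three groups: a phenyl ring, an ethyl group and the nitrogen N2, to which it is drawn with a double bond. The ethyl group is attached through its methylene carbon C4, and its methyl carbon C8 bears the hydrogen H8 that changes partners. N2 carries no hydrogen in the reactant. Its other substituent is an acyl group, a carbonyl whose carbon bears a methylene, and that methylene bears a cyano group. H8 leaves C8 for N2: H8-C8 breaks and H8-N2 forms. C4-S6 breaks, which detaches both carbons of the ethyl group from sulfur, and C8-C4 rises to a double bond. The new molecules are ethylene, with C8 and C4 as its two methylene ends, and the sulfenamide, in which N2 now bears the former H8, the acyl group and S6, while S6 now bears N2 and the phenyl ring, its bond to nitrogen drawn single.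

In this class one molecule passes through the saddle point; its barriers here are measured from the reactant at its lowest located minimum, at B3LYP-D3(BJ)/def2-SVP, gas phase, on that level's own geometries and harmonic frequencies. The zero-point energy is the vibrational energy left at absolute zero; the saddle point's share less the starting point's is added to the electronic barrier. A barrier of 22.0 kcal/mol with zero-point energy stands beside this step's electronic barrier of 25.5 kcal/mol: the correction is -3.5 kcal/mol. Among 95 steps of this class the correction runs from -3.9 kcal/mol to -3.5 kcal/mol in four cases of five, with -3.7 kcal/mol as its median; the step told here lies at the upper end of that range. A margin of 0.2 kcal/mol around the electronic barrier less 3.7 kcal/mol took in at least four in five of these steps: keep it for a further step. Checked on this step itself: 21.8 kcal/mol from the rule, 22.0 kcal/mol from the calculation, a distance of 0.2 kcal/mol, inside the margin. With the geometries unchanged, a better level, ωB97M-V/def2-TZVP, gives this step an electronic barrier of 36.2 kcal/mol.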